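What did the forecaster have in hand, and what was missing? It had the two reactants, `[C-:7]#[O+:6]` and `CC[C:5](=O)[NH:1]O`, the product `CC[C:5](=O)[C:7](=[O:6])[NH:1]O`, and the list of bonds that change. It had no length, no bond order and no energy from any calculation. The drawn structures say this much to anyone: C5-C7 forms, N1-C7 forms, and N1-C5 breaks, so that C7 stands between C5 and N1 in the product. The three reacting atoms form a ring of three atoms at the transition state.

How high should the barrier be? The forecaster reasoned that the oxygen on C5 makes that carbon open to attack by the lone pair on C7. It thought, against this, that the lone pair on N1 is tied into the neighbouring carbonyl group, so that N1-C5 should be hard to break. The forecaster argued that the hydroxyl group on N1 pulls electron density away and should leave N1 a poor migrating group. It judged carbon monoxide a weak partner in either role when no metal is present. The forecaster concluded that the cost of the amide bond and of bending the linear molecule (a mistake, since carbon monoxide is diatomic and has no angle to bend) would both have to be paid in one tight arrangement, and it expected a very high barrier.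

How long should the new bonds be at the saddle point? The forecaster pictured C5-C7 as only partly made there. It expected N1-C7 to be the more developed of the two new bonds. And where should the saddle point sit between the two sides? The forecaster reasoned that bond making and bond breaking would both be well advanced and that the overall energy change would be small, so it expected a central transition state.

The saddle point and the energies are the RGD1 data set's: electronic energies at B3LYP-D3/TZVP in the gas phase, each side as the set optimised it, each molecule on its own. The set assigned the saddle point to this reaction with a trained classifier and reports no path followed from it at a DFT level. Bond orders (Wiberg, IAO basis) and IAO charges are ours, at B3LYP-D3(BJ)/def2-SVP on the set's geometries.

What has to be known about the three-membered ring is the length of each side. For the carbon-carbon side, the optimised saddle point has a C5-C7 distance of 1.56 Å at the transition state. On that length, the forecast of 1.95 Å for C5-C7 came out 0.39 Å too long. The side from nitrogen to the incoming carbon comes next, and the same structure shows an N1-C7 distance of 1.80 Å. The forecast of 1.75 Å for N1-C7 came out 0.05 Å too short, which counts as a hit. The remaining side is the bond that breaks: N1-C5 at the transition state, 1.69 Å, is shorter than N1-C7, 1.80 Å.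

A length alone does not say how much bonding there is. What do the bond orders add? In the calculation, the bond order of N1-C7 at the transition state, 0.51, is smaller than that of C5-C7, 0.81. The breaking bond keeps an N1-C5 bond order of 0.62 at the transition state, and the carbon monoxide unit has a C7-O6 bond order of 2.16.

How far has each bond come, set against its values in the reactants and in the product? For the two new bonds, C5-C7 has made 89% of its change in bond order at the transition state, and N1-C7 has made 41% of its change in bond order. The forecast that N1-C7 would be the more developed of the two does not hold. For the amide bond, N1-C5 has made 49% of its change in bond order. At the transition state, C5-C7 is further along than N1-C7, and C5-C7 is further along than N1-C5 at the transition state. Over all of them, the three forming and breaking bonds have made 60% of their change in bond order on average at the transition state. As to the place of the saddle point between the two sides, the blind forecast that the transition state would be central holds: the saddle point is central.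

What remains is the energy. Does the product side stand above or below the reactants? The computed answer is a -6.3 kcal/mol reaction energy. For the way back there is a reverse barrier above the product that comes to 62.0 kcal/mol. In the forward direction the calculation finds a 55.8 kcal/mol barrier above the separate reactants. Against this number, the blind forecast of 55.0 kcal/mol for the barrier came out 0.8 kcal/mol too low, which counts as a hit.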